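You asked how this step goes, and the answer starts with the groups next to the metal: `[Rh+2:4]<-1<-2<-3<-4(<-[n:5]5c(-c6[cH:3]cccc6)cc(-n6c(cc(C)n6)C)[nH]c5=O)([O:6]C(C(C)(C)C)=[O:1])<-[c-]5(C)[c]4([c]1(C)[c]3([c]25C)C)C>>[Rh+2:4]<-1<-2<-3<-45(<-[n:5]6c([nH]c(-n7nc(cc7C)C)cc6-c6cccc[c:3]56)=O)(<-[c]5(C)[c]1([c-]2([c]4(C)[c]35C)C)C)<-[O:6]=C([OH:1])C(C)(C)C`. The ligands of Rh4 at the start include pentamethylcyclopentadienyl and pivalate. N5, a nitrogen of the pyrimidinone ring, also sits on Rh4, and pivalate reaches the metal through O6. Arrows in the drawing mark ligand atoms that lend electrons to the metal, and arrows from neighbouring carbons stand for one side-on hold. Though it is not drawn, at the start C3 is in contact with Rh4. C3 is an ortho carbon of the aryl group on that ring, and it carries H3. The change drawn is a metalation of an aromatic carbon by rhodium, with the proton passed to a bound carboxylate. In the drawing Rh4-C3 and H3-O1 form while C3-H3 breaks. The system carries a single positive charge in all, and the counterion was left out. Behind energies and geometries stands OrbMol v2, a neural network potential.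

A forecaster worked blind from the structures, the kind of step and a remark on the starting form, with no number in hand. The forecaster read a rhodium centre held by the electron-rich ring and directed by the nitrogen, with O1 already turned toward H3. With C3 already touching Rh4, the costs of opening a chelate and bringing up the arene seemed paid, which left a modest barrier. Pivalate looked fairly basic and the cationic metal seemed to acidify the ortho hydrogen, though the bulky ring and the twist of the aryl group added some strain. For the end, strong metal-aryl and oxygen-hydrogen bonds were weighed against the lost carbon-hydrogen bond and ionic attraction, with the acid still attached, and the forecaster judged the step slightly downhill. The saddle point was pictured as concerted, with the metal-carbon bond nearly formed and the hydrogen roughly midway toward O1.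

OrbMol v2 was fitted to ωB97M-V/def2-TZVPD, and a small network trained at this level on similar steps corrected the electronic energies. Electronic energies hold no zero-point energy, and a hydrogen moves in this step. Values are gas-phase electronic energy, counted from the starting form. The step needs a climb of 8.0 kcal/mol to the saddle point. One starting conformer lies behind the barrier. The barrier is counted from the form with a free carboxylate arm, not from the chelate. The guess of 11.0 kcal/mol for the barrier came out 3.0 kcal/mol too high. Counted from the start, the final form is 8.3 kcal/mol lower. The forecast of -3.0 kcal/mol for end minus start turned out 5.3 kcal/mol too high. In the last drawing C3 sits on Rh4, and the acid stays on the metal through O6. In the starting form Rh4-O6 is 2.05 Å, at the top of the barrier 2.09 Å, in the final form 2.17 Å. At the top of the barrier the angle N5-Rh4-C3 is 76°, in the final form 78°. At the top of the barrier the angle O6-Rh4-C3 comes to 101°. In the starting form Rh4-C3 is 2.65 Å, at the top of the barrier 2.23 Å, in the final form 2.04 Å. On Rh4-C3 at the transition state the forecaster offered 2.20 Å, which is 0.03 Å too short. At the top of the barrier H3-O1 is 1.32 Å, in the final form 0.98 Å. The angle C3-H3-O1 is 162° at the top of the barrier. C3-H3 is 1.09 Å in the starting form and 1.34 Å at the top of the barrier. The guess for C3-H3 in the transition structure, 1.35 Å, lay 0.01 Å too long.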